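Let us start with what is drawn. One partner is `C[OH:4]`: a methyl group on O4, and O4 carries H4. The other is `[H]/[N:9]=[NH+:6]/[O-:2]`: a chain of three heavy atoms, in which N9 carries one hydrogen and is drawn with a double bond to N6, N6 carries a hydrogen and a formal positive charge, and O2 at the end carries the formal negative charge. The product is `C[O:4][NH:9][NH:6][OH:2]`, one chain with every bond drawn single and no formal charge left.

We read the changes off by comparing the two sides. N9-O4 forms, and the methoxy group ends up on nitrogen. O4-H4 breaks and O2-H4 forms, and the hydrogen of the alcohol ends up on the oxygen that was drawn with the negative charge. N6-N9 drops to a single bond. At the saddle point the reacting atoms O4, H4, O2, N6 and N9 form a ring of five atoms.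

Now for the open questions. How high is the barrier for passing H4 across while O4 reaches N9? And how much does that number depend on the level we name with it?

Before any energy goes on the board, the convention: what follows is electronic energy at B3LYP-D3(BJ)/def2-SVP in the gas phase wherever nothing else is named, with each barrier counted from the separated molecules.

We take the levels in the order of their names, beginning with the geometry's own, and the calculation finds that on the geometries optimised at B3LYP-D3(BJ)/def2-SVP, the saddle point's and those of the minima on both sides, the barrier in electronic energy above the separated molecules in the gas phase comes to 35.1 kcal/mol at B3LYP-D3(BJ)/def2-SVP, 38.0 kcal/mol at B3LYP/def2-SVP, 44.4 kcal/mol at M06-2X/def2-TZVP and 43.1 kcal/mol at ωB97M-V/def2-TZVP.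

Next we write each of the other three against the geometry's own level. Leaving the dispersion term out comes first: going from B3LYP-D3(BJ)/def2-SVP to B3LYP/def2-SVP//B3LYP-D3(BJ)/def2-SVP, in electronic energy in the gas phase, raises the barrier, counted from the separated molecules, by 2.9 kcal/mol. For the second one, going from B3LYP-D3(BJ)/def2-SVP to M06-2X/def2-TZVP//B3LYP-D3(BJ)/def2-SVP, in electronic energy in the gas phase, raises the barrier, counted from the separated molecules, by 9.3 kcal/mol. For the third, going from B3LYP-D3(BJ)/def2-SVP to ωB97M-V/def2-TZVP//B3LYP-D3(BJ)/def2-SVP, in electronic energy in the gas phase, raises the barrier, counted from the separated molecules, by 7.9 kcal/mol.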